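Let us begin with the bonds that have to be made and broken, and for that you need the step as drawn: `O=C[C:4](/[CH:6]=[CH:9]\[CH:8]=[CH2:1])=[C:10]=[O:7]>>O=C[C:4]1=[CH:6][CH:9]=[CH:8][CH2:1][C:10]1=[O:7]`. C10-C1 forms. C4-C6 rises to a double bond, and C9-C8 rises to a double bond. C10-C4 drops to a single bond, C6-C9 drops to a single bond, and C8-C1 drops to a single bond. Does any pair of atoms come apart? Compare the two drawings: every pair joined on the left is still joined on the right.

As drawn, from left to right, this step is a six-electron ring closure of a dienylketene to a cyclohexa-2,4-dienone.

What do you have on the left? C4 carries the aldehyde group and stands double-bonded to C10, and C10 in turn stands double-bonded to O7. From C4 a chain runs on through C6, C9 and C8 to C1, a methylene end, with double bonds between C6 and C9 and between C8 and C1. And on the right? Count the ring in the drawn product: it has six members. Walk round it from C4 through C6, C9, C8, C1 and C10, and you come back to C4, which now carries the aldehyde group as a ring substituent.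

You now have the structures; the rest is the path, and for that you need two conventions. Unless something else is named, an energy here is an electronic energy at B3LYP-D3(BJ)/def2-SVP in the gas phase, and a barrier is counted from the minimum at the reactant end of the path. The bond orders are of Wiberg's kind, in the IAO basis and the charges are IAO charges.

Take C10 and C1, the pair to watch on this path. 5% into the stretch of the path in which the bonds change, the electronic energy at B3LYP-D3(BJ)/def2-SVP in the gas phase stands at 2.6 kcal/mol above the minimum at the reactant end of the path; C10-C1 is 2.56 Å long (bond order 0.08).

Where does the transition state lie? The transition state lies at 43% of the stretch of the path in which the bonds change. How far have the bond changes come there? Judged by how far the bond changes have come, the transition state is early. How many stages does the path have? The path runs in one stage.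

How high is the saddle point? The climb comes out as a 6.0 kcal/mol barrier in electronic energy above the minimum at the reactant end of the path at B3LYP-D3(BJ)/def2-SVP in the gas phase. The same saddle point carries a 9.9 kcal/mol barrier in electronic energy above the minimum at the reactant end of the path at ωB97M-V/def2-TZVP//B3LYP-D3(BJ)/def2-SVP in the gas phase.

At what point has the new bond C10-C1 gone through the middle of its change? C10-C1 is half changed at 58% of the stretch of the path in which the bonds change.

Return now to C10 and C1. 78% into the stretch of the path in which the bonds change, the electronic energy at B3LYP-D3(BJ)/def2-SVP in the gas phase stands at 7.2 kcal/mol below the minimum at the reactant end of the path; C10-C1 is 1.82 Å long (bond order 0.77). At 78% of that stretch the path is not yet at its end: the energy there lies 19.5 kcal/mol above the minimum at the product end of the path. The step as a whole has a reaction energy in electronic energy between the minima at the two ends of the path at B3LYP-D3(BJ)/def2-SVP in the gas phase that comes to -26.7 kcal/mol.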